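How far does the barrier of the step `C=[C:8]([C:7](N)=O)/[CH:4]=[N:3]/N>>C=[C:8]=[CH:4][N:3](N)[C:7](N)=O` differ from one level of theory to the next?

The new bond is C7-N3, and C7-C8 breaks: one bond forms and one bond breaks. In the reactant a methylene end stands on C8. C8 also carries the amide carbon C7, with its amino group and its oxygen, and C8 is joined to C4, which is double-bonded to N3. N3 bears an amino group of its own. In the product C7 stands on N3, and N3 keeps its amino group. C8-C4 rises to a double bond. C4-N3 drops to a single bond. The amide group thus passes from C8 to N3, across C4, and the methylene end, C8 and C4 make a chain of two adjacent double bonds.

The saddle point of this step and the minima on both sides were optimised at B3LYP-D3(BJ)/def2-SVP, in the gas phase. At that saddle point the reacting atoms C7, C8, C4 and N3 form a ring of four atoms. The other two levels, B3LYP/def2-SVP and ωB97M-V/def2-TZVP, are single points on those geometries.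

Two things are open. What does going to each of those levels do to the barrier? And how high is the barrier at each of them? What follows is electronic energy at B3LYP-D3(BJ)/def2-SVP in the gas phase wherever nothing else is named, with each barrier counted from the minimum at the reactant end of the path.

Begin with the level that keeps the basis set of the geometry's own level. In electronic energy in the gas phase, the change from B3LYP-D3(BJ)/def2-SVP to B3LYP/def2-SVP//B3LYP-D3(BJ)/def2-SVP moves the barrier, counted from the minimum at the reactant end of the path, by 0.0 kcal/mol, which counts as about the same. Then comes the level with another functional and another basis set. In electronic energy in the gas phase, the change from B3LYP-D3(BJ)/def2-SVP to ωB97M-V/def2-TZVP//B3LYP-D3(BJ)/def2-SVP lowers the barrier, counted from the minimum at the reactant end of the path, by 1.2 kcal/mol.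

Now the barriers themselves, in the same order of levels. On the geometries optimised at B3LYP-D3(BJ)/def2-SVP, the saddle point's and those of the minima on both sides, the barrier in electronic energy above the minimum at the reactant end of the path in the gas phase comes to 72.1 kcal/mol at B3LYP-D3(BJ)/def2-SVP, 72.1 kcal/mol at B3LYP/def2-SVP and 70.9 kcal/mol at ωB97M-V/def2-TZVP.

What remains is the energy between the two ends of the step, with the amide group on C8 at one end and on N3 at the other. The calculation assigns the step a 21.1 kcal/mol reaction energy in electronic energy between the minima at the two ends of the path at B3LYP-D3(BJ)/def2-SVP in the gas phase. Next stands a 21.1 kcal/mol reaction energy in electronic energy between the minima at the two ends of the path at B3LYP/def2-SVP//B3LYP-D3(BJ)/def2-SVP in the gas phase. The third entry is a 19.5 kcal/mol reaction energy in electronic energy between the minima at the two ends of the path at ωB97M-V/def2-TZVP//B3LYP-D3(BJ)/def2-SVP in the gas phase.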